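Notes to self on `C=[C:5]([CH:7]=O)[C:3](C)(C)[CH3:6]>>C=[C:5]=[C:3](C)C.O=[CH:7][CH3:6]`. Start with what sits where in `C=[C:5]([CH:7]=O)[C:3](C)(C)[CH3:6]`. C5 is the substituted alkene carbon: it carries a terminal methylene by a double bond, the aldehyde carbon C7, and the quaternary carbon C3. C3 holds three methyl groups, and C6 is the one that takes part. C7 bears the carbonyl oxygen and a hydrogen.

Now the bookkeeping. The products are the allene `C=[C:5]=[C:3](C)C` and the aldehyde `[CH3:6][CH:7]=O`. To get there, C3-C6 breaks and C5-C7 breaks, while C6-C7 forms, so the methyl group ends up on the aldehyde carbon. C3-C5 rises to a double bond, which puts two double bonds on C5. Tracing C3, C5, C7 and C6 round, the reacting atoms form a ring of four atoms at the saddle point.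

The saddle point and the minima on both sides were optimised at B3LYP-D3(BJ)/def2-SVP; the other levels are single points on those geometries. Open questions for these notes: how high is the barrier for swapping two carbon-carbon bonds for one new bond in the same step, and by how much does the number differ at each of the other levels?

Convention for what comes next: energies are given in electronic energy at B3LYP-D3(BJ)/def2-SVP in the gas phase, unless something else is named, and a barrier is counted from the minimum at the reactant end of the path.

Shifts come ahead of the absolute values. On the dispersion term by itself: at B3LYP-D3(BJ)/def2-SVP, in electronic energy, the D3(BJ) dispersion term moves the barrier, counted from the minimum at the reactant end of the path, by 0.0 kcal/mol, which counts as about the same. Next level in line: going from B3LYP-D3(BJ)/def2-SVP to M06-2X/def2-TZVP//B3LYP-D3(BJ)/def2-SVP, in electronic energy in the gas phase, raises the barrier, counted from the minimum at the reactant end of the path, by 6.0 kcal/mol. And the remaining one: going from B3LYP-D3(BJ)/def2-SVP to ωB97M-V/def2-TZVP//B3LYP-D3(BJ)/def2-SVP, in electronic energy in the gas phase, raises the barrier, counted from the minimum at the reactant end of the path, by 5.4 kcal/mol.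

With the shifts noted, here are the barriers themselves, worth keeping side by side for later: on the geometries optimised at B3LYP-D3(BJ)/def2-SVP, the saddle point's and those of the minima on both sides, the barrier in electronic energy above the minimum at the reactant end of the path in the gas phase comes to 89.3 kcal/mol at B3LYP-D3(BJ)/def2-SVP, 89.3 kcal/mol at B3LYP/def2-SVP, 95.3 kcal/mol at M06-2X/def2-TZVP and 94.7 kcal/mol at ωB97M-V/def2-TZVP.

Reaction energies get their own paragraph, same order of levels. At the geometry's own level the calculation has a reaction energy of 30.3 kcal/mol in electronic energy between the minima at the two ends of the path at B3LYP-D3(BJ)/def2-SVP in the gas phase. Leaving out the dispersion term gives a reaction energy of 27.6 kcal/mol in electronic energy between the minima at the two ends of the path at B3LYP/def2-SVP//B3LYP-D3(BJ)/def2-SVP in the gas phase. The next single points yield a reaction energy of 29.8 kcal/mol in electronic energy between the minima at the two ends of the path at M06-2X/def2-TZVP//B3LYP-D3(BJ)/def2-SVP in the gas phase. For the remaining level I get a reaction energy of 30.7 kcal/mol in electronic energy between the minima at the two ends of the path at ωB97M-V/def2-TZVP//B3LYP-D3(BJ)/def2-SVP in the gas phase.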